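`C[Si](C)(C)O[C@H:7]1[CH2:4][CH:6]=[N:3]1`

Which bonds have to be made and which broken here? Take C4-C7, C4-C6, N3-C7 and C6-N3, and keep your eye on those four as you read the step from left to right: `C[Si](C)(C)O[C@H:7]1[CH2:4][CH:6]=[N:3]1>>C[Si](C)(C)O/[CH:7]=[N:3]/[CH:6]=[CH2:4]`. The step drawn here, read from left to right, is a four-electron ring opening of a 1-azetine.

What do you have on the left? Follow the labels round the ring and you pass C7, C4, C6 and N3, then come back to C7: four ring atoms, one of them nitrogen. The ring holds one double bond, C6-N3. And on the right? The ring is gone, and you have an open chain that runs C7, N3, C6, C4, with a double bond at each end of it and a single bond in the middle.

So what happens to each bond? C4-C7 breaks, and it is the one connection between atoms that is lost. No pair of atoms that is unbonded on the left is bonded on the right. C4-C6 rises to a double bond. N3-C7 rises to a double bond. C6-N3 drops to a single bond. Count the double bonds and you find one on the left, two on the right.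

What sits on the reacting atoms? C7 bears a trimethylsilyloxy group, attached through its oxygen, and one hydrogen, and in the reactant C7 is a stereocentre. The silicon carries three methyl groups and stands one atom away from C7, with the oxygen between them. C4 carries two hydrogens on both sides: a methylene group in the ring on the left, a methylene end of the chain on the right. C6 bears one hydrogen on both sides. N3 bears no hydrogen and no group at all. Now look at the two ends of the breaking bond. C7, at one end, holds the only group other than hydrogen on the four reacting atoms, and C4, at the other end, holds hydrogens alone. On the right, C7 still bears the trimethylsilyloxy group and its hydrogen, and it is a doubly bonded carbon at the end of the chain.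

Energies are electronic, at B3LYP-D3(BJ)/def2-SVP in the gas phase, counted from the minimum at the reactant end of the path; how far a bond has come means the share made of its change in Wiberg bond order between the path's two ends. This step's barrier is 20.3 kcal/mol and its reaction energy -19.4 kcal/mol. The saddle point in numbers: C4-C7 2.05 Å (bond order 0.55). The 284 steps of its class, computed alike, have a median of 46% for how far the breaking bond has come at the saddle point, and eight of ten lie between 44% and 50%; here it is 45%: this step lies at the lower edge of that span, within a point of its end. Up to a reaction energy of -6.2 kcal/mol, their median, these steps make up the more downhill half, with saddle points at a median of 45%; the other half at 47%: in this class the bonds have come less far at the saddle points of the more downhill steps; this step is of the more downhill half. Three classes computed alike, in the order of their median reaction energies, each with that median and with the median of how far the bonds have come at its saddle points: 223 steps of the kind a 1,3-dipolar cycloaddition of a nitrone to an alkyne: -43.3 kcal/mol, 31%; 165 steps of the kind a hetero-Diels-Alder reaction of a heterodiene with an alkene: -29.0 kcal/mol, 35%; this step's own class, 284 steps: -6.2 kcal/mol, 46%. A next step of this step's class has 4 points to allow for around the class's median: eight of ten or more of its steps keep within that; less far the more downhill that next step is.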